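`c1ccc([N+:7](=[CH2:8])[O-:5])cc1.C[Se][CH:4]=[CH2:2]`

Bonds to make: C8-C2 and O5-C4. C8-N7 drops to a single bond, and C2-C4 drops to a single bond as well. Here is the step as drawn: `c1ccc([N+:7](=[CH2:8])[O-:5])cc1.C[Se][CH:4]=[CH2:2]>>C[Se][C@H:4]1[O:5][N:7](c2ccccc2)[CH2:8][CH2:2]1`. As drawn, from left to right, this step is a 1,3-dipolar cycloaddition of a nitrone to an alkene.

Reading the structures: in the nitrone `c1ccc([N+:7](=[CH2:8])[O-:5])cc1`, N7 carries the phenyl ring, O5 with its formal negative charge, and C8, a methylene end joined to N7 by the double bond. N7 holds the formal positive charge. In the alkene `C[Se][CH:4]=[CH2:2]`, C4 bears the methylseleno group and C2 is the other, bare methylene end. The selenium atom stands between the methyl carbon and C4, in the reactant and in the product alike. The labels pair C8 with C2 and O5 with C4. The product `C[Se][C@H:4]1[O:5][N:7](c2ccccc2)[CH2:8][CH2:2]1` holds a ring of five atoms, C4, O5, N7, C8 and C2 in turn, with the methylseleno group on C4. The phenyl ring stays on N7 from left to right. The path calculated here is the exo one, with the methylseleno group as the reference group.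

Conventions for everything below: the level is B3LYP-D3(BJ)/def2-SVP in the gas phase, the energies are given in electronic energy and a barrier is counted from the complex of the two partners, unless something else is named. Also for these notes, by bond order is meant the Wiberg bond order in the IAO basis.

Look at C8-C2 and O5-C4: once 3% of the stretch of the path in which the bonds change lies behind, the electronic energy at B3LYP-D3(BJ)/def2-SVP in the gas phase has come to 3.3 kcal/mol above the complex of the two partners; C8-C2 measures 2.73 Å (bond order 0.06), O5-C4 measures 2.69 Å (0.05).

Where does the transition state lie? The transition state lies at 41% of the stretch of the path in which the bonds change. How high is that saddle point? In the calculation, the saddle point comes with a barrier of 9.1 kcal/mol above the complex of the two partners, in electronic energy at B3LYP-D3(BJ)/def2-SVP in the gas phase. The other figure for it is a barrier of 13.0 kcal/mol above the complex of the two partners, in electronic energy at ωB97M-V/def2-TZVP//B3LYP-D3(BJ)/def2-SVP in the gas phase.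

How far have the bond changes come at the transition state? Judged by how far the bond changes have come at the transition state, 34% on average (under 40% early, over 60% late), the transition state is early; the per cent of the stretch says where it lies on the way, which is another measure. Which of the two new bonds, C8-C2 or O5-C4, has come further there? C8-C2 is further along than O5-C4 at the transition state.

And over the whole path, do C8-C2 and O5-C4 change together or one after the other? Along the path C8-C2 changes before O5-C4. In figures, C8-C2 reaches half of its change at 46% of the stretch of the path in which the bonds change, and O5-C4 reaches half of its change at 65% of that stretch. The path has a single stage.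

Once more the atoms to look at are C8, C2, O5 and C4: once 74% of the stretch of the path in which the bonds change lies behind, the electronic energy at B3LYP-D3(BJ)/def2-SVP in the gas phase has come to 5.5 kcal/mol below the complex of the two partners; C8-C2 measures 1.61 Å (bond order 0.90), O5-C4 measures 2.00 Å (0.58).

From the point at 74% of that stretch the energy has 22.6 kcal/mol yet to fall to the minimum at the product end of the path. The calculation gives a reaction energy that comes to -28.1 kcal/mol between the minima at the two ends of the path, in electronic energy at B3LYP-D3(BJ)/def2-SVP in the gas phase.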